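A: Start from what is drawn in `C[C:9](C)([CH:7]=O)/[C:6](N)=[CH:3]/N`. C9 is a quaternary carbon: it carries two methyl groups, the aldehyde carbon C7 and the alkene carbon C6. C6 bears an amino group and is doubly bonded to C3, which bears the second amino group and a hydrogen.

B: And the other side, `C[C:9]1(C)[CH:3](N)[C:6]1(N)[CH:7]=O`?

A: A three-membered carbon ring made of C9, C3 and C6. C9 keeps its two methyl groups. The aldehyde group now stands on C6, next to the amino group there.

B: So the aldehyde carbon has changed its neighbour. Spell out the bonds.

A: C9-C7 breaks. C6-C7 forms. C9-C3 forms, and that bond closes the ring. C6-C3 drops to a single bond.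

B: Which atoms take part at the saddle point?

A: C9, C7, C6 and C3; at the transition state the reacting atoms form a ring of four atoms.

B: Where do the geometries come from?

A: The saddle point and the minima on both sides were optimised at B3LYP-D3(BJ)/def2-SVP. Each other level is a single point on those structures.

B: Then my questions. How high is the barrier at the geometry's own level? What does each other level make of it? And what of the reaction energy?

A: The convention comes before any number: barriers are counted from the minimum at the reactant end of the path; unless something else is named they are given in electronic energy, in the gas phase, at B3LYP-D3(BJ)/def2-SVP.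

B: Go on, barriers before anything else.

A: For the shift of the aldehyde group with ring closure, the barrier in electronic energy above the minimum at the reactant end of the path in the gas phase, always with the saddle point and the minima on both sides as optimised at B3LYP-D3(BJ)/def2-SVP, comes to 56.4 kcal/mol at B3LYP-D3(BJ)/def2-SVP, 56.5 kcal/mol at B3LYP/def2-SVP, 56.5 kcal/mol at M06-2X/def2-TZVP and 56.8 kcal/mol at ωB97M-V/def2-TZVP.

B: Now the two ends of the path.

A: The optimisation level has a reaction energy of 8.6 kcal/mol in electronic energy between the minima at the two ends of the path at B3LYP-D3(BJ)/def2-SVP in the gas phase. The single points follow, one level at a time. There is a reaction energy of 8.2 kcal/mol in electronic energy between the minima at the two ends of the path at B3LYP/def2-SVP//B3LYP-D3(BJ)/def2-SVP in the gas phase. Next stands a reaction energy of 7.0 kcal/mol in electronic energy between the minima at the two ends of the path at M06-2X/def2-TZVP//B3LYP-D3(BJ)/def2-SVP in the gas phase. The remaining value is a reaction energy of 7.6 kcal/mol in electronic energy between the minima at the two ends of the path at ωB97M-V/def2-TZVP//B3LYP-D3(BJ)/def2-SVP in the gas phase.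

B: And the barrier's shifts against the geometry's own level, in the same order?

A: Going from B3LYP-D3(BJ)/def2-SVP to B3LYP/def2-SVP//B3LYP-D3(BJ)/def2-SVP, in electronic energy in the gas phase, moves the barrier, counted from the minimum at the reactant end of the path, by 0.0 kcal/mol, which counts as about the same.

B: The next level?

A: Going from B3LYP-D3(BJ)/def2-SVP to M06-2X/def2-TZVP//B3LYP-D3(BJ)/def2-SVP, in electronic energy in the gas phase, moves the barrier, counted from the minimum at the reactant end of the path, by 0.1 kcal/mol, which counts as about the same.

B: And the remaining one?

A: Going from B3LYP-D3(BJ)/def2-SVP to ωB97M-V/def2-TZVP//B3LYP-D3(BJ)/def2-SVP, in electronic energy in the gas phase, moves the barrier, counted from the minimum at the reactant end of the path, by 0.4 kcal/mol, which counts as about the same.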